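Start with what the forecaster could see: the two structures, the bonds that change, the level, the medium and the question asked. It had no number from the calculation, so it had no energy, no length and no charge to lean on. You are in the same position now, so look at the step as drawn: `CC(C)(C)[CH:3]=[N+:6]=[N-:4].C/[CH:5]=[CH:7]\C=O>>CC(C)(C)[C@H:3]1[N:6]=[N:4][C@H:7](C=O)[C@@H:5]1C`.

The step drawn here, read from left to right, is a 1,3-dipolar cycloaddition of a diazo compound to an alkene.

Partner A is `CC(C)(C)[CH:3]=[N+:6]=[N-:4]`, which bears C3, N4 and N6, and partner B is `C/[CH:5]=[CH:7]\C=O`, which bears C5 and C7.

Read the drawing carefully. C3 carries the tert-butyl group, C5 the methyl group and C7 the aldehyde group. Two bonds form, C3-C5 and N4-C7, and the product holds a five-membered ring. C3-N6 and C5-C7 each drop to a single bond.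

What can you do with that alone? The forecaster reasoned that C3 would be the nucleophilic end of the dipole and that C5 would be the electrophilic end of the acceptor. It expected the C3-C5 contact to develop first and to be the shorter of the two at the transition state. The forecaster expected N4 to approach C7 only loosely, with N4-C7 lagging behind. It reasoned that the tert-butyl group and the methyl group would have to pass each other, which would push the barrier up. It thought that a strongly nucleophilic dipole and a strongly activated acceptor should hold that barrier in check. The forecaster concluded that bond formation should be only partly advanced and that the transition state should be early.

Now turn to the calculation. It locates a saddle point with a single imaginary frequency of 357i cm-1. There the reacting atoms form a ring of five atoms, and the aldehyde carbonyl group is s-cis to the reacting C5-C7 double bond. How long is the carbon-carbon contact? The optimised structure has C3-C5 at 2.14 Å at the transition state, and the path ends with C3-C5 at 1.54 Å at the product end of the path.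

The blind forecast of 2.22 Å for C3-C5 at the transition state came out 0.08 Å too long, which counts as a hit.

And the nitrogen-carbon contact? Here the saddle point carries N4-C7 at 2.46 Å, set beside N4-C7 at 1.51 Å at the product end of the path.

The blind forecast of 2.70 Å for N4-C7 at the transition state came out 0.24 Å too long.

Lengths are one measure of progress, and bond orders give you another. By bond order is meant the Wiberg bond order in the IAO basis, by charge the IAO charge, at B3LYP-D3(BJ)/def2-SVP. The saddle point has C3-C5 with a bond order of 0.41 at the transition state and N4-C7 with a bond order of 0.21. Expressed as progress, C3-C5 has covered 42% of the way to its product bond order, and N4-C7 has covered 22% of the way to its product bond order. The two forming bonds have made 32% of their change in bond order on average. The old framework shows C3-N6 with a bond order of 1.24, C5-C7 with a bond order of 1.46 and N6-N4 with a bond order of 2.33.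

Where on the path, then, does the saddle point lie? The blind forecast that the transition state would be early holds: the saddle point is early.

How does the path get there? Along the path the bonds change in one stage, and along the path N4-C7 lags behind C3-C5. What does the motion across the saddle point look like? C3-C5 makes up 66% of the stretching of the two forming bonds in the imaginary mode, and N4-C7 makes up 34% of the stretching of the two forming bonds in the imaginary mode.

Next, follow the electrons. Partner A has given up 0.20 e of charge at the transition state, and partner B has taken up 0.20 e of charge at the transition state. Take one atom as your example: the path opens with C3 with a charge of -0.24 e at the reactant end of the path, and the saddle point has C3 with a charge of -0.12 e at the transition state.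

That brings you to the energies. Energies are given in electronic energy at ωB97M-V/def2-TZVP//B3LYP-D3(BJ)/def2-SVP in the gas phase and a barrier is counted from the complex of the two partners, unless something else is named. What does it cost to bend each partner into its saddle-point shape? Partner A takes an electronic distortion energy of partner A of 15.1 kcal/mol at B3LYP-D3(BJ)/def2-SVP in the gas phase. Partner B takes an electronic distortion energy of partner B of 8.3 kcal/mol at B3LYP-D3(BJ)/def2-SVP in the gas phase. Opposite these stands an electronic interaction energy of -19.0 kcal/mol between the two distorted partners at the transition state at B3LYP-D3(BJ)/def2-SVP in the gas phase.

For the step as a whole the calculation reports a reaction energy of -31.0 kcal/mol between the minima at the two ends of the path, in electronic energy at ωB97M-V/def2-TZVP//B3LYP-D3(BJ)/def2-SVP in the gas phase.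

What does a continuum medium do to the climb? Take the polar case before the other one. The barrier, counted from the separated molecules, falls by 1.3 kcal/mol on the way from the gas phase into the SMD (solvation model based on density) continuum model of acetonitrile, at B3LYP-D3(BJ)/def2-SVP, in electronic energy. The barrier, counted from the separated molecules, moves by 0.1 kcal/mol on the way from the gas phase into the SMD (solvation model based on density) continuum model of toluene, at B3LYP-D3(BJ)/def2-SVP, in electronic energy: the two values count as about the same.

Finally, how high is the barrier, and how much does the method matter? Keeping the structures of the saddle point and of the minima on both sides as B3LYP-D3(BJ)/def2-SVP gave them, the barrier in electronic energy above the complex of the two partners in the gas phase is 10.5 kcal/mol at B3LYP-D3(BJ)/def2-SVP, 11.2 kcal/mol at B3LYP-D3(BJ)/def2-TZVP, 11.5 kcal/mol at M06-2X/6-31G(d), 9.2 kcal/mol at PBE0-D3(BJ)/def2-SVP and 12.2 kcal/mol at ωB97M-V/def2-TZVP.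

The blind forecast of 14.0 kcal/mol for the barrier in electronic energy above the complex of the two partners at ωB97M-V/def2-TZVP//B3LYP-D3(BJ)/def2-SVP in the gas phase came out 1.8 kcal/mol too high, which counts as a hit.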